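`COC(=O)[C:2]1=[C:3](c2ncco2)[N:6](C)[C:8](=[O:5])[C:7]1=[O:10]>>COC(=O)[C:2](/[C:3](c1ncco1)=[N:6]/C)=[C:7]=[O:10].[C-:8]#[O+:5]`

`COC(=O)[C:2]1=[C:3](c2ccccc2F)[N:6](C)[C:8](=[O:5])[C:7]1=[O:10]>>COC(=O)[C:2](/[C:3](c1ccccc1F)=[N:6]/C)=[C:7]=[O:10].[C-:8]#[O+:5]`

The pair shown is made of two reactions of a single class: from left to right as drawn, a loss of carbon monoxide from a pyrrole-2,3-dione to an imidoylketene each time.

The oxazol-2-yl member and the 2-fluorophenyl member share one set of changes around one ring. On the left-hand side of each stands a single molecule, built on a five-membered ring of C2, C3, N6, C8 and C7. N6 carries a methyl group, C2 a methyl ester, C8 the oxygen O5 and C7 the oxygen O10. On the right-hand side of each stand two molecules: carbon monoxide, made of C8 and O5, and an open chain that runs from the methyl group on N6 through C3 and C2 to C7 and O10.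

Two ring bonds are gone on the right-hand side: N6-C8 and C8-C7. No pair of atoms is joined there that is unjoined on the left-hand side. The bonds that the right-hand side has anew lie between neighbours: N6-C3 rises to a double bond, C7-C2 rises to a double bond, and C2-C3 drops to a single bond. C8-O5 is drawn as a triple bond, with a formal negative charge on C8 and a formal positive charge on O5.

The one group that is changed stands on C3 on both sides: an oxazol-2-yl ring in the oxazol-2-yl member, and in the 2-fluorophenyl member a phenyl ring with fluorine on the carbon next to the point of attachment. C3 is itself an atom whose bonds change, through N6-C3 and C2-C3, and it stands next to N6, an end of a broken bond. No atom of the group is part of a changed bond.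

Right-hand side less left-hand side, taken between the separate, relaxed molecules of the two sides: that is either member's reaction energy; lower means more negative or less positive, and a lower member is named only where the two differ by more than 1.0 kcal/mol; only the level changes; the reaction energies stay electronic and in the gas phase; the structures of reactants and products were optimised once, at B3LYP-D3(BJ)/def2-SVP, and both levels use them.

The reaction energies at B3LYP-D3(BJ)/def2-SVP are 38.5 kcal/mol (the oxazol-2-yl member) and 39.1 kcal/mol (the 2-fluorophenyl member), 0.6 kcal/mol from each other: no lower member is named.

For the reaction energy at ωB97M-V/def2-TZVP the calculation returns 26.9 kcal/mol for the oxazol-2-yl member and 28.4 kcal/mol for the 2-fluorophenyl member: a difference of 1.5 kcal/mol, and the oxazol-2-yl member lies lower.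

The 2-fluorophenyl member's reaction energy less the oxazol-2-yl member's equals the energy of an exchange on paper, in which the 2-fluorophenyl member's reaction runs forwards and the oxazol-2-yl member's backwards.

The step from B3LYP-D3(BJ)/def2-SVP to ωB97M-V/def2-TZVP changes the reaction energy of the oxazol-2-yl member by -11.6 kcal/mol and that of the 2-fluorophenyl member by -10.7 kcal/mol; with its sign, the difference is +0.6 kcal/mol before and +1.5 kcal/mol after the change, 0.9 kcal/mol apart.

The count for this class covers 202 pairs built from 139 reactions: signs aside, the median is 10.6 kcal/mol for a reaction energy's shift and 0.4 kcal/mol for a difference's change, and 0.9 kcal/mol bounds the change in eight pairs out of ten; 150 pairs can be ranked at B3LYP-D3(BJ)/def2-SVP, and at ωB97M-V/def2-TZVP the ranking is unchanged in 135, reversed in none and lost, as too close, in 15; this pair was itself counted.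

In the case of one more pair from this class, estimate the difference at ωB97M-V/def2-TZVP by the one at B3LYP-D3(BJ)/def2-SVP; eight times out of ten the two lie within 0.9 kcal/mol; the ranking is kept in 135 of 150 ranked pairs; single reaction energies are shifted at least twice as much, 10.6 kcal/mol against 0.4 kcal/mol in the median; agreement between the two settings is counted; the accuracy of either level is a separate matter.

This pair's own difference changes by 0.9 kcal/mol between the two settings, within the rule's 0.9 kcal/mol; at B3LYP-D3(BJ)/def2-SVP no lower member can be named, while at ωB97M-V/def2-TZVP the oxazol-2-yl member lies lower.

How often such an estimate holds was counted on some computed cases of the class; for further cases it may hold less often.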